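The reactant end of the path holds two partners, the alcohol `[CH3:5][OH:8]` and the ketone `COC(=O)c1ccc([C:9](=[O:3])C(F)F)cc1`. In the alcohol, C5 carries O8 and the hydrogen H5, and O8 carries the hydrogen H8. In the ketone, C9 is double-bonded to O3 and joined to a difluoromethyl group and to a benzene ring, and the para position of that ring bears a methyl ester group. At this end, every one of these bonds stands as drawn. The reaction as drawn is `[CH3:5][OH:8].COC(=O)c1ccc([C:9](C(F)F)=[O:3])cc1>>[CH2:5]=[O:8].COC(=O)c1ccc([C@H:9](C(F)F)[OH:3])cc1`. As drawn, from left to right, this step is an uncatalysed transfer of two hydrogens from an alcohol to a carbonyl group.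

H5 passes from C5 to C9, and H8 passes from O8 to O3. H5-C9 and H8-O3 are the two new bonds; H5-C5 and O8-H8 are the two that break. C5-O8 rises to a double bond and C9-O3 drops to a single bond. The products as drawn are `[CH2:5]=[O:8]` and the secondary alcohol `COC(=O)c1ccc([C@@H:9]([OH:3])C(F)F)cc1`, in which C9 carries the former H5 and O3 carries the former H8. Each partner thus changes role: the alcohol ends as a carbonyl compound and the ketone ends as an alcohol. The difluoromethyl group, the ring and the ester group appear unchanged on both sides of the arrow.

Throughout, the level is B3LYP-D3(BJ)/def2-SVP in the gas phase and the energies are given in electronic energy, unless something else is named; a barrier is counted from the complex of the two partners. Here, by bond order is meant the Wiberg bond order in the IAO basis, by charge the IAO charge. The atoms to watch on the climb are H5 and H8, the two that move. In the calculation, at 26% of the stretch of the path in which the bonds change the electronic energy at B3LYP-D3(BJ)/def2-SVP in the gas phase is 19.0 kcal/mol above the complex of the two partners, with H5-C9 at 1.71 Å (bond order 0.11), H8-O3 at 1.48 Å (0.16), H5-C5 at 1.12 Å (0.83), O8-H8 at 0.99 Å (0.71).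

Where does the transition state lie? The transition state lies at 48% of the stretch of the path in which the bonds change. Judged by how far the bond changes have come, the transition state is central. How high does the energy stand there? The transition state carries a 32.4 kcal/mol barrier in electronic energy above the complex of the two partners at B3LYP-D3(BJ)/def2-SVP in the gas phase. Beside it stands a 36.7 kcal/mol barrier in electronic energy above the complex of the two partners at ωB97M-V/def2-TZVP//B3LYP-D3(BJ)/def2-SVP in the gas phase.

Do H5-C9 and H8-O3, the two new bonds, change together or one after the other? Along the path H8-O3 and H5-C9 change together. And which of the two breaking bonds has come further at the transition state, O8-H8 or H5-C5? O8-H8 and H5-C5 are about equally far along at the transition state.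

Attention now returns to H5-C9 and H8-O3, the two new bonds. At 76% of the stretch of the path in which the bonds change the electronic energy at B3LYP-D3(BJ)/def2-SVP in the gas phase is 21.9 kcal/mol above the complex of the two partners, with H5-C9 at 1.12 Å (bond order 0.79), H8-O3 at 0.99 Å (0.73), H5-C5 at 1.67 Å (0.12), O8-H8 at 1.56 Å (0.13).

The point at 76% of that stretch is not the path's end: its energy stands 18.1 kcal/mol above the minimum at the product end of the path. The calculation gives a 3.8 kcal/mol reaction energy in electronic energy between the minima at the two ends of the path at B3LYP-D3(BJ)/def2-SVP in the gas phase.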